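A: Two bonds to name in `c1ccc(/[CH:7]=[CH:4]/[CH2:8][N:5]=[N+:6]=[N-:3])cc1>>c1ccc([C@H:7]([N:3]=[N+:6]=[N-:5])[CH:4]=[CH2:8])cc1`: N3-C7 forms and N5-C8 breaks. As drawn, from left to right, this step is a [3,3]-sigmatropic shift of an allylic azide (Winstein rearrangement).

B: What else changes in the drawing?

A: C8-C4 rises to a double bond and C4-C7 drops to a single bond. The azide chain is drawn alike on both sides, with N6 in the middle. N5 is bonded to C8 in the reactant, and N3 is bonded to C7 in the product, so the chain's two end nitrogens swap roles.

B: What sits on the reacting atoms?

A: The phenyl ring sits on C7, the carbon that takes up N3. C8 is a methylene end, and it stays one in the product, now without nitrogen.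

B: Then the open questions. Does anything stand between the two ends of the path? Which of the two bonds moves ahead? And how does charge shift on the atoms that meet?

A: Start with the shape of the path. Along the path the bonds change in one stage.

B: What does the saddle point look like?

A: The optimised structure has N3-C7 at 2.14 Å and N5-C8 at 2.25 Å at the transition state. For scale, the old bond starts with N5-C8 measuring 1.48 Å at the reactant end of the path, and the new one ends with N3-C7 measuring 1.48 Å at the product end of the path.

B: How far has each bond come?

A: The bond orders are of Wiberg's kind, in the IAO basis and the charges are IAO charges, at B3LYP-D3(BJ)/def2-SVP. In the calculation, N3-C7 stands at 36% of its change in bond order at the transition state, and N5-C8 stands at 72% of its change in bond order. N5-C8 is further along than N3-C7 at the transition state. Along the path N5-C8 changes before N3-C7.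

B: And where does the saddle point lie between the two ends?

A: On average the two forming and breaking bonds stand at 54% of their change in bond order at the transition state. This is a central transition state.

B: What about the bonds inside the two chains?

A: The carbon chain has a C8-C4 bond order of 1.57 at the transition state and a C4-C7 bond order of 1.36. The azide chain has an N3-N6 bond order of 1.88 and an N6-N5 bond order of 1.94.

B: Now the charges on the pair that meets, N3 and C7.

A: The pair starts with N3 with a charge of -0.19 e at the reactant end of the path and C7 with a charge of -0.13 e. Then come N3 with a charge of -0.32 e at the transition state and C7 with a charge of -0.03 e.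

B: How high is the climb?

A: Barriers are counted from the minimum at the reactant end of the path; unless something else is named they are given in electronic energy, in the gas phase, at ωB97M-V/def2-TZVP//B3LYP-D3(BJ)/def2-SVP. The calculation arrives at a barrier in electronic energy above the minimum at the reactant end of the path at ωB97M-V/def2-TZVP//B3LYP-D3(BJ)/def2-SVP in the gas phase that comes to 27.9 kcal/mol.

B: And with a polar continuum around the molecule?

A: Going from the gas phase to the SMD (solvation model based on density) continuum model of acetonitrile at B3LYP-D3(BJ)/def2-SVP, in electronic energy, lowers the barrier, counted from the reactant at its lowest located minimum, by 2.4 kcal/mol.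

B: Where does the step end?

A: The two minima are separated by a reaction energy in electronic energy between the minima at the two ends of the path at ωB97M-V/def2-TZVP//B3LYP-D3(BJ)/def2-SVP in the gas phase that comes to 2.7 kcal/mol.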